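Look at the board with me: `Clc1ccc([CH:7]=[N+:8]=[N-:3])cc1.COC[C:6]#[CH:4]>>COC[C:6]1=[CH:4][N:3]=[N:8][C@H:7]1c1ccc(Cl)cc1`. Seeing only these structures, the forecaster reasoned that the diazo carbon C7 would be the nucleophilic end of the dipole. The step drawn here, read from left to right, is a 1,3-dipolar cycloaddition of a diazo compound to an alkyne. Partner A is `[N-:3]=[N+:8]=[CH:7]c1ccc(Cl)cc1`, which bears N3, C7 and N8, and partner B is `[CH:4]#[C:6]COC`, which bears C4 and C6.

Now read the drawing as you would at your desk. C7 carries the chlorophenyl ring and one hydrogen, and N8 stands between C7 and N3. On the other partner, C6 carries the methoxymethyl group, and C4 is the terminal carbon with its hydrogen. Which bonds must form? C7 has to join C6 and N3 has to join C4, so two bonds form and a five-membered ring closes. C7-N8 drops to a single bond in the drawn product, and there C6 and C4 are doubly bonded, as are N3 and N8.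

What would you forecast from there? The forecaster judged the alkyne essentially unactivated. It reasoned that the methoxymethyl group would offer no strong polarization to ease the climb. The forecaster argued that the linear alkyne would also have to bend. A single barrier above the complex of the two partners was guessed from those points.

And the two new bonds? The forecaster expected C7-C6 to be the shorter at the transition state, since the diazo carbon should attack C6 in the lead. It reasoned that N3-C4 would lag, since the terminal nitrogen should be a poorer nucleophile. A distance for each bond was guessed from that reasoning. The forecaster concluded that the transition state would be central, since both distances should still stand well beyond bonding.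

Now open the calculation. For everything that comes next, the setting, unless another is named: electronic energy, ωB97M-V/def2-TZVP//B3LYP-D3(BJ)/def2-SVP, the gas phase, with a barrier measured from the complex of the two partners. What kind of path do you get? The path has a single stage. Which pair of frontier orbitals stands closer? The gap from the HOMO of partner A to the LUMO of partner B at B3LYP-D3(BJ)/def2-SVP, 6.3 eV, is larger than the gap from the HOMO of partner B to the LUMO of partner A at B3LYP-D3(BJ)/def2-SVP, 5.5 eV. What does it cost you to bend both partners into place? The electronic distortion energy of partner A at B3LYP-D3(BJ)/def2-SVP in the gas phase, 18.0 kcal/mol, is larger than that of partner B, 9.7 kcal/mol. Next to that comes an electronic interaction energy of -19.1 kcal/mol between the two distorted partners at the transition state at B3LYP-D3(BJ)/def2-SVP in the gas phase.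

How high, then, is the climb? In the calculation you get an 18.7 kcal/mol barrier above the complex of the two partners, in electronic energy at ωB97M-V/def2-TZVP//B3LYP-D3(BJ)/def2-SVP in the gas phase. The blind forecast of 17.0 kcal/mol for the barrier in electronic energy above the complex of the two partners at ωB97M-V/def2-TZVP//B3LYP-D3(BJ)/def2-SVP in the gas phase was 1.7 kcal/mol too low, which counts as a hit. The full step comes out with a -49.1 kcal/mol reaction energy between the minima at the two ends of the path, in electronic energy at ωB97M-V/def2-TZVP//B3LYP-D3(BJ)/def2-SVP in the gas phase.

Let us go to the saddle point itself. The optimised structure has a C7-C6 distance of 2.25 Å at the transition state. The forecast of 2.25 Å for C7-C6 was exactly right, which counts as a hit. On the nitrogen side you find an N3-C4 distance of 2.26 Å. The forecast of 2.45 Å for N3-C4 was 0.19 Å too long. For scale, take a C7-C6 distance of 1.51 Å at the product end of the path and an N3-C4 distance of 1.43 Å.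

How far have the bonds come? The charges are IAO charges and the bond orders are of Wiberg's kind, in the IAO basis, at B3LYP-D3(BJ)/def2-SVP. Among the bonds already present in the partners, the saddle point shows a bond order of 1.26 for C7-N8 at the transition state, a bond order of 2.55 for C6-C4 and a bond order of 2.28 for N3-N8. What about charge between the partners? Partner A has given up 0.09 e of charge at the transition state, and partner B has taken up 0.09 e of charge at the transition state. Now the two new bonds: the bond order of C7-C6 at the transition state, 0.29, and that of N3-C4, 0.28, are about the same. C7-C6 has covered 29% of the way to its product bond order at the transition state, and N3-C4 has covered 25% of the way to its product bond order. On average the two forming bonds stand at 27% of their change in bond order. The blind forecast that the transition state would be central does not hold: this is an early transition state.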